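`COC(=O)[C:7](C#N)=[N+:2]=[N-:9].C[C:3](C1CC1)=[S:5]`

Let us look first at the ring of five atoms in which the bonds change: C7, N2 and N9 from one molecule, C3 and S5 from the other. We write the reaction on the board: `COC(=O)[C:7](C#N)=[N+:2]=[N-:9].C[C:3](C1CC1)=[S:5]>>COC(=O)[C@:7]1(C#N)[N:2]=[N:9][C@:3](C)(C2CC2)[S:5]1`. As drawn, from left to right, this step is a 1,3-dipolar cycloaddition of a diazo compound to a thiocarbonyl group. C7 carries the ester group and the cyano group, and C3 carries a methyl group and a cyclopropyl group. Two bonds form, C7-S5 and N9-C3. C7-N2 drops to a single bond, and S5-C3 drops to a single bond.

How high is the saddle point between these two ends? Which kind of energy do we quote it in, which level, which medium, and how far does the number move with each choice?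

Let us fix our terms: energies are given in electronic energy at ωB97M-V/def2-TZVP//B3LYP-D3(BJ)/def2-SVP in the gas phase and a barrier is counted from the separated molecules, unless something else is named. Our starting point for this step is a 15.1 kcal/mol barrier at ωB97M-V/def2-TZVP//B3LYP-D3(BJ)/def2-SVP in the gas phase, in electronic energy, above the separated molecules. The first stop along the line of energies is a 15.9 kcal/mol barrier at ωB97M-V/def2-TZVP//B3LYP-D3(BJ)/def2-SVP in the gas phase, in electronic energy with zero-point energy, above the separated molecules. Then comes a 15.5 kcal/mol barrier at ωB97M-V/def2-TZVP//B3LYP-D3(BJ)/def2-SVP in the gas phase, in enthalpy, above the separated molecules. The step to free energy brings us to a 29.7 kcal/mol barrier at ωB97M-V/def2-TZVP//B3LYP-D3(BJ)/def2-SVP in the gas phase, in free energy (harmonic, 1 atm), above the separated molecules.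

The treatment of low modes after Grimme places the entropy of each vibration between that of a harmonic oscillator and that of a free rotor, the softer the vibration the closer to the rotor, while zero-point energy and enthalpy stay harmonic. With that treatment we have a 30.3 kcal/mol barrier at ωB97M-V/def2-TZVP//B3LYP-D3(BJ)/def2-SVP in the gas phase, in free energy (low modes after Grimme, 1 atm), above the separated molecules. A change of standard state gives a 27.8 kcal/mol barrier at ωB97M-V/def2-TZVP//B3LYP-D3(BJ)/def2-SVP in the gas phase, in free energy (harmonic, 1 M), above the separated molecules. With both changes in place we arrive at a 28.4 kcal/mol barrier at ωB97M-V/def2-TZVP//B3LYP-D3(BJ)/def2-SVP in the gas phase, in free energy (low modes after Grimme, 1 M), above the separated molecules.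

Now we go back to electronic energy, keep the geometries and turn to the level. Level after level on the same structures (the saddle point and the minima on both sides, from B3LYP-D3(BJ)/def2-SVP), the barrier in electronic energy above the separated molecules in the gas phase reads 9.8 kcal/mol at B3LYP-D3(BJ)/def2-SVP, 14.1 kcal/mol at B3LYP-D3(BJ)/def2-TZVP, 17.4 kcal/mol at M06-2X/def2-TZVP, 14.5 kcal/mol at ωB97X-D/def2-SVP and 15.1 kcal/mol at ωB97M-V/def2-TZVP. Let us take each against the level that gave the geometries. For the larger basis on the same functional, in electronic energy in the gas phase, the change from B3LYP-D3(BJ)/def2-SVP to B3LYP-D3(BJ)/def2-TZVP//B3LYP-D3(BJ)/def2-SVP raises the barrier, counted from the separated molecules, by 4.3 kcal/mol. Next on the board, in electronic energy in the gas phase, the change from B3LYP-D3(BJ)/def2-SVP to M06-2X/def2-TZVP//B3LYP-D3(BJ)/def2-SVP raises the barrier, counted from the separated molecules, by 7.6 kcal/mol. Last in this comparison, in electronic energy in the gas phase, the change from B3LYP-D3(BJ)/def2-SVP to ωB97X-D/def2-SVP//B3LYP-D3(BJ)/def2-SVP raises the barrier, counted from the separated molecules, by 4.7 kcal/mol.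

Continuum media come at the end, each under two models. The barrier, counted from the separated molecules, rises by 1.9 kcal/mol on the way from the gas phase into a conductor-like polarizable continuum model of toluene, at B3LYP-D3(BJ)/def2-SVP, in electronic energy, and the barrier, counted from the separated molecules, rises by 2.1 kcal/mol on the way from the gas phase into the SMD (solvation model based on density) continuum model of toluene, at B3LYP-D3(BJ)/def2-SVP, in electronic energy. The barrier, counted from the separated molecules, rises by 3.7 kcal/mol on the way from the gas phase into a conductor-like polarizable continuum model of acetonitrile, at B3LYP-D3(BJ)/def2-SVP, in electronic energy, and the barrier, counted from the separated molecules, rises by 3.1 kcal/mol on the way from the gas phase into the SMD (solvation model based on density) continuum model of acetonitrile, at B3LYP-D3(BJ)/def2-SVP, in electronic energy.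

Where does the step lead? The path shows a -6.4 kcal/mol reaction energy at B3LYP-D3(BJ)/def2-SVP in the gas phase, in electronic energy, between the minima at the two ends of the path. It also shows a -13.9 kcal/mol reaction energy at ωB97M-V/def2-TZVP//B3LYP-D3(BJ)/def2-SVP in the gas phase, in electronic energy, between the minima at the two ends of the path.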